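The step as drawn is `C=CC/[N+:9]([O-:3])=[CH:4]/c1ccccc1.FC(F)(F)[C:8]#[CH:1]>>C=CC[N:9]1[O:3][CH:1]=[C:8](C(F)(F)F)[C@H:4]1c1ccccc1`. C4 carries a phenyl group and a hydrogen and is double-bonded to N9, which also bears O3 and an allyl group. On the other partner, C8 carries the trifluoromethyl group and C1 carries a hydrogen. As drawn, from left to right, this step is a 1,3-dipolar cycloaddition of a nitrone to an alkyne. Two bonds form, C4-C8 and O3-C1, and they close a five-membered ring of C4, C8, C1, O3 and N9. C4-N9 drops to a single bond, while C8-C1 is drawn triple on the left and double on the right.

How high should the barrier be? The forecaster reasoned that the trifluoromethyl group should narrow the frontier-orbital gap to the nitrone and so bring the barrier down. It also expected a cost from the phenyl group losing part of its conjugation with the nitrone. The forecaster argued that the linear alkyne carbon must bend, which should add to the barrier. The forecaster reasoned that trading a carbon-carbon pi bond and the carbon-nitrogen pi bond for two new sigma bonds would make the step exothermic. It also reasoned that the loss of charge separation in the nitrone should add further stabilization.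

For everything below, the level is ωB97M-V/def2-TZVP//B3LYP-D3(BJ)/def2-SVP in the gas phase, the energies are given in electronic energy and a barrier is counted from the separated molecules, unless something else is named. The calculation arrives at a barrier that comes to 10.3 kcal/mol above the separated molecules, in electronic energy at ωB97M-V/def2-TZVP//B3LYP-D3(BJ)/def2-SVP in the gas phase. The blind forecast of 14.0 kcal/mol for the barrier in electronic energy above the separated molecules at ωB97M-V/def2-TZVP//B3LYP-D3(BJ)/def2-SVP in the gas phase proved 3.7 kcal/mol too high.

This one saddle point can be quoted in several kinds of energy. Zero-point energy enters first, with a barrier that comes to 11.2 kcal/mol above the separated molecules, in electronic energy with zero-point energy at ωB97M-V/def2-TZVP//B3LYP-D3(BJ)/def2-SVP in the gas phase. Enthalpy comes next, with a barrier that comes to 10.8 kcal/mol above the separated molecules, in enthalpy at ωB97M-V/def2-TZVP//B3LYP-D3(BJ)/def2-SVP in the gas phase. The free energy of activation is the difference in Gibbs free energy between the transition state and the starting point, the quantity that enters the rate constant of transition-state theory. The harmonic treatment yields a barrier that comes to 23.2 kcal/mol above the separated molecules, in free energy (harmonic, 1 atm) at ωB97M-V/def2-TZVP//B3LYP-D3(BJ)/def2-SVP in the gas phase. The treatment of the low modes then brings a barrier that comes to 24.6 kcal/mol above the separated molecules, in free energy (low modes after Grimme, 1 atm) at ωB97M-V/def2-TZVP//B3LYP-D3(BJ)/def2-SVP in the gas phase. The standard state is the remaining choice, and here the calculation has a barrier that comes to 21.3 kcal/mol above the separated molecules, in free energy (harmonic, 1 M) at ωB97M-V/def2-TZVP//B3LYP-D3(BJ)/def2-SVP in the gas phase beside a barrier that comes to 22.7 kcal/mol above the separated molecules, in free energy (low modes after Grimme, 1 M) at ωB97M-V/def2-TZVP//B3LYP-D3(BJ)/def2-SVP in the gas phase.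

A second zero is open to the count, and from it the calculation has a barrier that comes to 17.3 kcal/mol above the complex of the two partners, in electronic energy at ωB97M-V/def2-TZVP//B3LYP-D3(BJ)/def2-SVP in the gas phase. The same zero carries a barrier that comes to 18.8 kcal/mol above the complex of the two partners, in free energy (low modes after Grimme, 1 M) at ωB97M-V/def2-TZVP//B3LYP-D3(BJ)/def2-SVP in the gas phase.

The path ends in the five-membered ring. It closes with a reaction energy of -47.4 kcal/mol between the minima at the two ends of the path, in electronic energy at ωB97M-V/def2-TZVP//B3LYP-D3(BJ)/def2-SVP in the gas phase. Another level gives a reaction energy of -43.3 kcal/mol between the minima at the two ends of the path, in electronic energy at B3LYP-D3(BJ)/def2-SVP in the gas phase. The relaxed ends show a reaction energy of -54.4 kcal/mol between the separate, relaxed molecules of the two sides, in electronic energy at ωB97M-V/def2-TZVP//B3LYP-D3(BJ)/def2-SVP in the gas phase. The blind forecast of -45.0 kcal/mol for the reaction energy in electronic energy between the separate, relaxed molecules of the two sides at ωB97M-V/def2-TZVP//B3LYP-D3(BJ)/def2-SVP in the gas phase proved 9.4 kcal/mol too high.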